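`C[C:7](=[O:1])[O:2][CH2:5][CH2:9]c1ccco1>>C[C:7]([OH:1])=[O:2].c1coc([CH:9]=[CH2:5])c1`

`C[C:7](=[O:1])[O:2][CH2:5][CH2:9]c1ncco1>>C[C:7]([OH:1])=[O:2].c1coc([CH:9]=[CH2:5])n1`

Each of the two reactions drawn here, read from left to right, is an ester pyrolysis (syn elimination of an acid from a carboxylic or carbonic ester).

Both reactions start from an acetate ester with the same two-carbon chain on its alkoxy oxygen. In the 2-furyl member and in the oxazol-2-yl member alike, the acyl carbon C7 carries a methyl group, the carbonyl oxygen O1 and the ester oxygen O2; O2 is bonded to the methylene carbon C5, and C5 is bonded to C9, which bears H9. The reacting atoms O1, C7, O2, C5, C9 and H9 form a ring of six atoms at the transition state. H9-O1 forms, while H9-C9 and C5-O2 break. C9-C5 rises to a double bond, O2-C7 rises to a double bond, and C7-O1 drops to a single bond. The one group that is changed is the five-membered ring on C9. The 2-furyl member carries a furan ring there, and the oxazol-2-yl member an oxazole ring, bonded through the carbon between its nitrogen and oxygen. This group stands directly on C9, an atom that loses its bond to H9. The products are acetic acid, with the former H9 on O1, and an alkene with C9 and C5 as its vinyl carbons: a vinylfuran from the 2-furyl member, a vinyloxazole from the oxazol-2-yl member.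

The kind of energy and the level stay the same throughout: electronic energy, at B3LYP-D3(BJ)/def2-SVP; for either member a barrier is the height above the reactant at its lowest located minimum; two barriers that lie 1.0 kcal/mol or less apart count as too close to call; the energies in both media rest on the geometries optimised in the gas phase. The 2-furyl member comes to a barrier of 45.7 kcal/mol in the gas phase, the oxazol-2-yl member to one of 42.9 kcal/mol, a gap of 2.8 kcal/mol with the oxazol-2-yl member as the lower. In a conductor-like polarizable continuum model of acetonitrile the calculation gives 46.0 kcal/mol for the 2-furyl member and 43.5 kcal/mol for the oxazol-2-yl member: the oxazol-2-yl member has the lower one, by 2.5 kcal/mol. The change from the gas phase to the conductor-like model of acetonitrile moves the 2-furyl member's barrier by +0.3 kcal/mol and the oxazol-2-yl member's by +0.6 kcal/mol; the gap between the two, counted as the oxazol-2-yl member's barrier less the 2-furyl member's, changes from -2.8 kcal/mol to -2.5 kcal/mol, by 0.3 kcal/mol. Among 157 counted pairs that 169 reactions of the class form, a barrier's move has a median size of 0.6 kcal/mol, a gap's move one of 0.6 kcal/mol, and eight of ten gaps move by no more than 1.4 kcal/mol; counted over the 105 pairs whose gap is called in the gas phase: the same order in the conductor-like model of acetonitrile in 99, the other order in none, too close to call in 6; this pair is among those counted. Turning to a further pair of the class, take the gap in the gas phase as the estimate of the gap in the conductor-like model of acetonitrile, usually to within 1.4 kcal/mol; against a gap's 0.6 kcal/mol, a barrier's own median move is 0.6 kcal/mol: no more; these numbers are on the change of medium alone, not on how true the continuum model is. With 0.3 kcal/mol, the move of this pair's gap lies within the 1.4 kcal/mol that eight of ten keep; the pair's order holds: the oxazol-2-yl member has the lower barrier in the gas phase and in the conductor-like model of acetonitrile.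

How often such an estimate holds was counted on some computed cases of the class; for further cases it may hold less often.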